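`C=[CH:8][O:5]C.N/[CH:6]=[CH:7]\N`

The single change between the two reactions is the group on C8: hydrogen in `C=[CH:8][O:5]C`, methyl in `C=[C:8](C)[O:5]C`. The other reactant, `N/[CH:6]=[CH:7]\N`, is common to both cases. C8 is itself a reacting atom. In the reactant it is bonded to O5; in the product it is bonded to C6, and O5 is bonded to C7. Written with labels, the hydrogen case is `C=[CH:8][O:5]C.N/[CH:6]=[CH:7]\N>>C=[CH:8][C@@H:6](N)[C@@H:7](N)[O:5]C`. Two bonds form, C8-C6 and O5-C7, and one breaks, C8-O5, while C7-C6 drops to a single bond. At the saddle point the reacting atoms form a ring of four atoms.

The varied group thus sits directly on the atom that exchanges oxygen for carbon. Three questions are open. How high is the barrier in each case? How far has each bond at C8 come at the saddle point? What charge does C8 carry there?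

On conventions, the level is B3LYP-D3/TZVP in the gas phase and the energies are given in electronic energy, unless something else is named; a barrier is counted from the separate reactants, each as the data set optimised it on its own. The energies are the RGD1 data set's own, at B3LYP-D3/TZVP; the set assigned each saddle point to its reaction with a trained classifier and reports no path followed from any of them at a DFT level; bond orders and charges are ours, at B3LYP-D3(BJ)/def2-SVP on the data set's geometries. For the effect of the change on the activation energy, the result is that from the hydrogen member to the methyl member the barrier in electronic energy at B3LYP-D3/TZVP in the gas phase (above the separate reactants, each as the data set optimised it on its own) goes down by 1.8 kcal/mol, from 47.1 kcal/mol to 45.3 kcal/mol.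

The two saddle points can now be set side by side; bond orders are Wiberg bond orders in the IAO basis and charges are IAO charges, at B3LYP-D3(BJ)/def2-SVP on the data set's geometries. The bonds to ask about at the outset of this comparison are the two at the substituted carbon. For the hydrogen case, at the transition state of the hydrogen member, C8-C6 is further along than C8-O5. For the methyl case, C8-C6 is further along than C8-O5 at the transition state of the methyl member. The remaining bond closes at the oxygen that C8 gives up. Here at the transition state of the hydrogen member, C8-O5 is further along than O5-C7, and at the transition state of the methyl member, C8-O5 is further along than O5-C7. As to position, the transition state is central in both members. Set against one another, the two members are about the same in the share of its change in bond order that C8-C6 has made, the share of its change in bond order that O5-C7 has made, the share of its change in bond order that C8-O5 has made, the charge on C7 and the charge on C6, all at the transition state.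

What differs is found on the substituted atom itself: the charge on C8 at the transition state of the methyl member, 0.18 e, is more positive than that at the transition state of the hydrogen member, 0.04 e. Its departing neighbour carries -0.51 e on O5 at the transition state of the hydrogen member and -0.53 e on O5 at the transition state of the methyl member.

What remains is the energy of the product side, each a single molecule, `C=C[C@@H](N)[C@@H](N)OC` and `C=C(C)C(N)C(N)OC`. In the calculation, the reaction energy in electronic energy at B3LYP-D3/TZVP in the gas phase (between the molecules of the two sides, each as the data set optimised it on its own) for the hydrogen member, -17.9 kcal/mol, is higher than that for the methyl member, -19.9 kcal/mol. A second calculation, at the more reliable ωB97M-V/def2-TZVP//B3LYP-D3(BJ)/def2-SVP and with each molecule at its lowest located minimum, gives barriers of 48.1 kcal/mol for the hydrogen member and 50.7 kcal/mol for the methyl member. By those values the hydrogen member has the lower barrier, the reverse of the order found above.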